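What the forecaster had: the drawn structures, the bonds that change, the level, the medium and the question. What it lacked: any number from the calculation, so no length, no energy and no charge. Here is the step as drawn, for my own later use: `CO[C:8]1=[C:5](O[Si](C)(C)C)[CH2:4][S:7](=O)(=O)[CH2:6]1>>CO[C:8]([C:5](O[Si](C)(C)C)=[CH2:4])=[CH2:6].O=[S:7]=O`

As drawn, from left to right, this step is a cheletropic loss of sulfur dioxide from a 3-sulfolene to a diene.

Reading the left side atom by atom gives a ring of five atoms, running S7, C4, C5, C8, C6 and back to S7. C5 and C8 are the two ring carbons joined by the double bond. C5 carries the trimethylsiloxy group and C8 carries the methoxy group. C4 and C6 are methylene carbons, each bonded to S7, and S7 bears two oxo oxygens. On the right stand two species, the open-chain `[CH2:6]=[C:8](OC)[C:5](=[CH2:4])O[Si](C)(C)C` and `O=[S:7]=O`. C4-S7 and C6-S7 break. C4-C5 rises to a double bond, and so does C8-C6. C5-C8 drops to a single bond.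

From these structures the forecaster pictured both carbon-sulfur bonds stretching in one motion as the ring double bond shifted outward. It reasoned that the barrier would be dominated by the cost of lengthening two strong, polarised bonds before the new double bonds had formed. The forecaster thought the oxygen groups on C5 and C8 would stabilise the developing diene and bring the barrier down somewhat. The forecaster judged that these two effects would fix its figure for the barrier.

On the geometry, the forecaster reasoned that the trimethylsiloxy group and the methoxy group would make C4 and C6 slightly inequivalent. It expected a modestly uneven saddle point, with C4-S7 on the siloxy side stretched somewhat past C6-S7. The forecaster assumed that a step of this sort would reach its saddle point after a set stretch of both bonds from their starting length, and it inferred its two distances from that stretch. Both bonds should be partly broken there and the diene only partly developed, so the forecaster judged the transition state central.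

Now the calculation. The path has a single stage, and its saddle point carries a single imaginary frequency of 294i cm-1.

Energy comes next. What follows is electronic energy at ωB97M-V/def2-TZVP on geometries from B3LYP-D3(BJ)/def2-SVP in the gas phase wherever nothing else is named, with each barrier counted from the minimum at the reactant end of the path. For the climb to the saddle point the calculation has a barrier in electronic energy above the minimum at the reactant end of the path at ωB97M-V/def2-TZVP//B3LYP-D3(BJ)/def2-SVP in the gas phase that comes to 30.9 kcal/mol. The blind forecast of 32.0 kcal/mol for the barrier in electronic energy above the minimum at the reactant end of the path at ωB97M-V/def2-TZVP//B3LYP-D3(BJ)/def2-SVP in the gas phase came out 1.1 kcal/mol too high, which counts as a hit. For the step as a whole there is a reaction energy of 7.7 kcal/mol in electronic energy between the minima at the two ends of the path at ωB97M-V/def2-TZVP//B3LYP-D3(BJ)/def2-SVP in the gas phase.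

On to the distances. The optimised reactant has a C4-S7 distance of 1.83 Å at the reactant end of the path and a C6-S7 distance of 1.83 Å. At the saddle point the structure shows a C4-S7 distance of 2.06 Å at the transition state. The forecast of 2.45 Å for C4-S7 came out 0.39 Å too long. The other carbon-sulfur bond stands at a C6-S7 distance of 2.35 Å. The forecast of 2.30 Å for C6-S7 came out 0.05 Å too short, which counts as a hit. The guess that C4-S7 would be stretched past C6-S7 does not hold: C6-S7 is the longer of the two at the saddle point.

Then the motion across the saddle point: C4-S7 makes up 31% of the stretching of the two breaking bonds in the imaginary mode, and C6-S7 makes up 69% of the stretching of the two breaking bonds in the imaginary mode.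

Electrons get their turn now. For what comes, bond orders are Wiberg bond orders in the IAO basis and charges are IAO charges, at B3LYP-D3(BJ)/def2-SVP. S7 carries a charge of 1.93 e on S7 at the reactant end of the path and then a charge of 1.57 e on S7 at the transition state. C4 has a charge of -0.45 e on C4 at the reactant end of the path and then a charge of -0.39 e on C4 at the transition state. C6 has a charge of -0.46 e on C6 at the reactant end of the path and then a charge of -0.37 e on C6 at the transition state.

The bond orders of the breaking pair come next. The bond order of C4-S7 at the transition state, 0.53, is larger than that of C6-S7, 0.34. On the carbon frame the saddle point shows a C4-C5 bond order of 1.19 at the transition state, a C8-C6 bond order of 1.32 and a C5-C8 bond order of 1.37.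

How far have the breaking bonds come? C4-S7 stands at 34% of its change in bond order, and C6-S7 stands at 56% of its change in bond order. The two breaking bonds have made 45% of their change in bond order on average. The blind forecast that the transition state would be central holds: the saddle point is central.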